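The structures come first: `C[C:5](/[CH:9]=[CH:2]/c1ccc(Cl)cc1)=[N+:1]=[N-:6]>>C[C:5]1=[CH:9][C@H:2](c2ccc(Cl)cc2)[N:6]=[N:1]1`. Which groups sit on the reacting atoms? C5 carries a methyl group and is bonded to the diazo nitrogen N1, which is bonded to the terminal nitrogen N6. N1 bears the formal positive charge and N6 the formal negative charge. C5 is also joined to C9, which carries one hydrogen. C9 is double-bonded to C2, and C2 carries one hydrogen and a para-chlorophenyl ring.

Which bonds have to change to reach the right-hand side? C2-N6 forms. C2-C9 and C5-N1 drop to single bonds, and C9-C5 rises to a double bond. The product has a five-membered ring of C5, C9, C2, N6 and N1, and it is drawn with no formal charges. The step drawn here, read from left to right, is a 1,5-electrocyclisation of a vinyldiazo compound to a 3H-pyrazole.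

Which structures do the energies belong to? The saddle point and the minima on both sides were optimised at B3LYP-D3(BJ)/def2-SVP in the gas phase. Every other level here is a single point on those structures.

How high is the barrier at the level of the geometry, and what reaction energy goes with it? Unless the sentence names something else, read every energy as electronic energy at B3LYP-D3(BJ)/def2-SVP in the gas phase and every barrier as measured from the minimum at the reactant end of the path. The calculation gives a 22.1 kcal/mol barrier in electronic energy above the minimum at the reactant end of the path at B3LYP-D3(BJ)/def2-SVP in the gas phase. Beside it stands a -2.6 kcal/mol reaction energy in electronic energy between the minima at the two ends of the path at B3LYP-D3(BJ)/def2-SVP in the gas phase.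

What happens when the dispersion term is taken away? That leaves B3LYP/def2-SVP. This single point yields a 23.1 kcal/mol barrier in electronic energy above the minimum at the reactant end of the path at B3LYP/def2-SVP//B3LYP-D3(BJ)/def2-SVP in the gas phase. It comes with a -1.3 kcal/mol reaction energy in electronic energy between the minima at the two ends of the path at B3LYP/def2-SVP//B3LYP-D3(BJ)/def2-SVP in the gas phase. At B3LYP-D3(BJ)/def2-SVP, in electronic energy, the D3(BJ) dispersion term moves the barrier, counted from the minimum at the reactant end of the path, by 1.0 kcal/mol: the two values count as about the same.

What does another functional give on the same basis set, with the dispersion term kept? The next level is PBE0-D3(BJ)/def2-SVP. Here the step has a 22.4 kcal/mol barrier in electronic energy above the minimum at the reactant end of the path at PBE0-D3(BJ)/def2-SVP//B3LYP-D3(BJ)/def2-SVP in the gas phase. The two minima are separated by a -7.1 kcal/mol reaction energy in electronic energy between the minima at the two ends of the path at PBE0-D3(BJ)/def2-SVP//B3LYP-D3(BJ)/def2-SVP in the gas phase. From B3LYP-D3(BJ)/def2-SVP to PBE0-D3(BJ)/def2-SVP//B3LYP-D3(BJ)/def2-SVP the barrier, counted from the minimum at the reactant end of the path, moves by 0.3 kcal/mol: the two values count as about the same; both barriers are in electronic energy in the gas phase.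

What remains is a level with another functional and another basis set, M06-2X/6-31G(d). The same structures now give a 24.2 kcal/mol barrier in electronic energy above the minimum at the reactant end of the path at M06-2X/6-31G(d)//B3LYP-D3(BJ)/def2-SVP in the gas phase. The two ends of the path are separated by a -10.8 kcal/mol reaction energy in electronic energy between the minima at the two ends of the path at M06-2X/6-31G(d)//B3LYP-D3(BJ)/def2-SVP in the gas phase. From B3LYP-D3(BJ)/def2-SVP to M06-2X/6-31G(d)//B3LYP-D3(BJ)/def2-SVP the barrier, counted from the minimum at the reactant end of the path, rises by 2.1 kcal/mol; both barriers are in electronic energy in the gas phase.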